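`CC(C)/[CH:8]=[S+:6]/[O-:7].C1CC1[CH:5]=[CH2:2]>>CC(C)[C@@H:8]1[S:6][O:7][C@H:5](C2CC2)[CH2:2]1`

`CC(C)/[CH:8]=[S+:6]/[O-:7].C1CC([CH:5]=[CH2:2])C1>>CC(C)[C@@H:8]1[S:6][O:7][C@H:5](C2CCC2)[CH2:2]1`

Read from left to right, both reactions drawn here are of one class: each is a 1,3-dipolar cycloaddition of a sulfine (a thiocarbonyl oxide) to an alkene.

Same in the cyclopropyl member and the cyclobutyl member: the sulfine `CC(C)/[CH:8]=[S+:6]/[O-:7]`. It is a chain of three atoms, C8, S6 and O7. C8 carries one hydrogen and an isopropyl group and is double-bonded to S6; S6 has the formal plus charge, and O7, attached to S6 by a single bond, has the formal minus. The partner in each case is an alkene with a terminal methylene, C2, double-bonded to C5, and C5 holds one hydrogen and a ring substituent. Bonds, the same for both: C8-C2 forms and O7-C5 forms, joining the two ends of the dipole to the two alkene carbons. No bond breaks outright as drawn. C8-S6 drops to a single bond, and C2-C5 drops to a single bond. The one change between members is the group on C5: a three-membered carbon ring in the cyclopropyl member, `[CH2:2]=[CH:5]C1CC1`, and a four-membered one in the cyclobutyl member, `[CH2:2]=[CH:5]C1CCC1`. It is attached directly through a ring carbon, so it sits on an atom of the new O7-C5 bond. Products: `CC(C)[C@H:8]1[CH2:2][C@@H:5](C2CC2)[O:7][S:6]1` and `CC(C)[C@H:8]1[CH2:2][C@@H:5](C2CCC2)[O:7][S:6]1`, each a neutral five-membered ring running C8, S6, O7, C5, C2, with the isopropyl group on C8 and the varied group on C5.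

At 1.0 kcal/mol or less a gap counts as too close to call; one set of geometries, from B3LYP-D3(BJ)/def2-SVP, serves both levels; both members' barriers are counted from the separated molecules; every barrier below is an electronic energy in the gas phase. The members are compared by their endo transition states, and the exo ones are left out.

The cyclopropyl member comes to a barrier of 8.1 kcal/mol at B3LYP-D3(BJ)/def2-SVP, the cyclobutyl member to one of 6.7 kcal/mol; between the two lies a gap of 1.4 kcal/mol, the cyclobutyl member being the lower.

At ωB97M-V/def2-TZVP the calculation gives 20.1 kcal/mol for the cyclopropyl member and 17.7 kcal/mol for the cyclobutyl member: the two lie 2.4 kcal/mol apart, and the cyclobutyl member has the lower barrier.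

The barriers move by +12.0 kcal/mol for the cyclopropyl member and by +11.0 kcal/mol for the cyclobutyl member between B3LYP-D3(BJ)/def2-SVP and ωB97M-V/def2-TZVP; the cyclobutyl member's barrier less the cyclopropyl member's makes a gap of -1.4 kcal/mol before the change and of -2.4 kcal/mol after, a move of 1.0 kcal/mol.

With 450 pairs of 356 reactions of this class counted, the sizes of the moves have these medians: 11.6 kcal/mol for a barrier, 0.7 kcal/mol for a gap; for eight of ten gaps the move is 1.2 kcal/mol or less; the order that is called at B3LYP-D3(BJ)/def2-SVP, in 302 pairs, stands at ωB97M-V/def2-TZVP in 254, is turned round in none and is too close to call in 48; this pair is one of those counted.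

Turning to a further pair of the class, what the gap is at B3LYP-D3(BJ)/def2-SVP serves as the estimate at ωB97M-V/def2-TZVP, and eight of ten stay within 1.2 kcal/mol of that; a barrier by itself moves by 11.6 kcal/mol in the median, at least twice as far as a gap (0.7 kcal/mol); the 1.2 kcal/mol comes from the spread of the gaps' moves and says nothing of the error of either level.

This pair's gap moves by 1.0 kcal/mol, within the allowance of 1.2 kcal/mol; the cyclobutyl member has the lower barrier at B3LYP-D3(BJ)/def2-SVP and at ωB97M-V/def2-TZVP alike: the order holds.

How often such an estimate holds was counted on some computed cases of the class; for further cases it may hold less often.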